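Which bonds have to be made and broken in `C/[N+:1]([CH2-:3])=[CH:6]/C#N.C[Se][CH:7]=[CH2:5]>>C[Se][C@H:7]1[CH2:3][N:1](C)[C@@H:6](C#N)[CH2:5]1`, and what becomes of its barrier between two kinds of calculation?

Two bonds have to be made, C6-C5 and C3-C7, and C5-C7 and N1-C6 each drop to a single bond; no atom loses a neighbour. The step drawn here, read from left to right, is a 1,3-dipolar cycloaddition of an azomethine ylide to an alkene.

Take the ylide, `[CH2-:3]/[N+:1](C)=[CH:6]\C#N`. Its nitrogen, N1, carries a formal positive charge and a methyl group, and it has two further carbon neighbours. One is C3, a methylene end drawn with a formal negative charge. The other is C6, joined to N1 by a double bond, and C6 bears one hydrogen and the cyano group. C3 and C6 are the two ends of the three-atom unit, with N1 between them. The molecule as a whole is neutral, its two formal charges standing on neighbouring atoms.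

The alkene, `[CH2:5]=[CH:7][Se]C`, has two carbons in its double bond. C7 carries one hydrogen and a selenium atom, and that selenium bears a methyl group. C5 is a methylene end with two hydrogens.

The labels tell which ends pair up. C3, the methylene end of the ylide, joins C7, the carbon with selenium. C6, the carbon with the cyano group, joins C5, the methylene end of the alkene.

The product, `C[Se][C@@H:7]1[CH2:5][C@H:6](C#N)[N:1](C)[CH2:3]1`, holds a new five-membered ring of N1, C3, C7, C5 and C6, with one nitrogen and four carbons and no formal charges. N1 is a neutral nitrogen that keeps its methyl group, and C6 and C7 are drawn as stereocentres, C6 with the cyano group and C7 with the selenium group.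

Gas phase, electronic energies, barriers from the complex of the two partners; the geometries come from B3LYP-D3(BJ)/def2-SVP. The transition state computed for this step is the exo one. From the separated molecules this step's barrier at B3LYP/def2-SVP reads 9.6 kcal/mol; they first bind to a complex 1.7 kcal/mol below them, and from that complex the barriers here are counted. Keep basis-set superposition in mind: with a double-zeta basis, partners that sit close use each other's basis functions, so the complex and the saddle point both come out a few kcal/mol too low relative to the separated molecules. From B3LYP/def2-SVP to B3LYP-D3(BJ)/def2-SVP this step's barrier goes from 11.3 kcal/mol to 8.4 kcal/mol: by -2.9 kcal/mol. For that change the class's median is -2.1 kcal/mol over 308 steps computed alike; eight of ten lie between -3.2 kcal/mol and -1.3 kcal/mol; this step lies inside that span. A next step of this class computed alike: its barrier at B3LYP/def2-SVP plus the class's median, give or take 1.1 kcal/mol, is what to expect at B3LYP-D3(BJ)/def2-SVP: it held in eight of ten or more of these steps. For this step the sum is 9.2 kcal/mol and the barrier at B3LYP-D3(BJ)/def2-SVP 8.4 kcal/mol: 0.8 kcal/mol apart, within the allowance; taken as it is, the barrier at B3LYP/def2-SVP misses that at B3LYP-D3(BJ)/def2-SVP by 2.9 kcal/mol; this step is itself among the 308 steps counted.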